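`C/[CH:5]=[N:4]/[CH:1]=[C:8](/N)O`

The bonds to be made and changed among C8, C1, N4 and C5 are read from `C/[CH:5]=[N:4]/[CH:1]=[C:8](/N)O>>C[CH:5]1[N:4]=[CH:1][C:8]1(N)O`. The class of this step gathers steps that start from one molecule, drawn from a public data set and recomputed alike, in each of which, as here, a carbon-carbon bond forms, a carbon-nitrogen single bond becomes a double bond, a carbon-carbon double bond becomes a single bond and a carbon-nitrogen double bond becomes a single bond. The class takes in which changing bonds share an atom and leaves out all else in a structure; in size the members go up to 10 non-hydrogen atoms.

The reactant is an open-chain molecule built around a stretch of four atoms: C5 is double-bonded to N4, N4 is single-bonded to C1, and C1 is double-bonded to C8. C5 bears a methyl group and one hydrogen. N4 bears no hydrogen, and C1 bears one hydrogen. C8 bears an amino group and a hydroxyl group. The new bond C8-C5 joins the two ends of that stretch; it is the one bond that forms, and no bond breaks outright. Along the stretch, C5-N4 drops to a single bond, C1-N4 rises to a double bond and C8-C1 drops to a single bond. The product is an isomer of the reactant, a four-membered ring of C5, N4, C1 and C8 whose one double bond lies between C1 and N4. C8 is now a ring carbon bearing the amino and hydroxyl groups, bonded to C5, a ring carbon bearing the methyl group and one hydrogen.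

Barriers from the minimum at the reactant end of the path, in electronic energy, in the gas phase, on geometries optimised at B3LYP-D3(BJ)/def2-SVP. This step's barrier is 44.6 kcal/mol at B3LYP/def2-SVP and 43.8 kcal/mol at B3LYP-D3(BJ)/def2-SVP: it moves by -0.8 kcal/mol. Among the 289 steps of its class computed alike the median move is -0.3 kcal/mol; between -0.8 kcal/mol and +0.1 kcal/mol lie eight of ten: this step lies at the lower edge of that span. In the median the class hardly moves, by -0.3 kcal/mol: what matters is the allowance; what carries over to a next step computed alike is the barrier at B3LYP/def2-SVP plus the class's median, with an allowance of 0.5 kcal/mol, as an estimate of the barrier at B3LYP-D3(BJ)/def2-SVP: of the steps counted, eight of ten or more bear that out. With nothing added this step's barriers at B3LYP/def2-SVP and at B3LYP-D3(BJ)/def2-SVP lie 0.8 kcal/mol apart; adding the median gives 44.3 kcal/mol and leaves 0.5 kcal/mol: within the allowance. This step is itself among the 289 steps counted.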